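Start with what sits on the reacting atoms in `Clc1ccccc1[C:6](=[O:5])[SiH3:1]>>Clc1ccccc1[C:6][O:5][SiH3:1]`: a silyl group and an oxygen on one carbon, with a chlorine-bearing benzene ring on that same carbon. The step drawn here, read from left to right, is a 1,2-shift of silicon from carbon to oxygen in an acylsilane.

On the left, C6 is the carbonyl carbon. It carries three partners: O5 through a double bond, Si1 through a single bond, and a carbon of the benzene ring through another single bond. O5 has C6 as its one neighbour. Si1 bears three hydrogens in addition to its bond to C6. The chlorine stands on the ring carbon next to the one that carries C6, the ortho position. The other four ring positions bear hydrogen, and the ring has no further substituent. Neither side of the arrow shows a formal charge.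

One molecule goes in and one comes out, with the same atoms on both sides. The changes are confined to three atoms. Si1-C6 breaks. Si1-O5 forms. C6-O5 drops to a single bond. The ring, its chlorine and the three hydrogens on silicon appear unchanged on the right.

What is new in `[SiH3:1][O:5][C:6]c1ccccc1Cl` is the silicon-oxygen bond. O5 now bears two single bonds, one to Si1 and one to C6. Si1 has O5 as its partner in place of C6. C6 is left with two neighbours, O5 and the ring carbon, which makes it a carbene carbon as drawn.

On geometries from B3LYP-D3(BJ)/def2-SVP throughout: electronic energies in the gas phase, with barriers from the reactant at its lowest located minimum. The barrier of this step: 33.3 kcal/mol at B3LYP/def2-SVP; 35.2 kcal/mol at B3LYP-D3(BJ)/def2-SVP; the move, +1.9 kcal/mol. In its class, 81 steps computed alike, the same change comes to +1.3 kcal/mol in the median and to between +0.6 kcal/mol and +2.1 kcal/mol in eight of ten: this step lies inside that span. For a next step of this class computed alike: add the class's median to the barrier at B3LYP/def2-SVP and allow for 0.8 kcal/mol: in eight of ten or more of these steps the sum lay that near the barrier at B3LYP-D3(BJ)/def2-SVP. For this step the sum is 34.6 kcal/mol and the barrier at B3LYP-D3(BJ)/def2-SVP 35.2 kcal/mol: 0.6 kcal/mol apart, within the allowance; with nothing added the two barriers lie 1.9 kcal/mol apart; this step is one of the 81 steps counted.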